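In `[H]/N=[C:8]1\O[C@H](C)[C@@H:5]1[NH2:7]>>[H]/N=[C:8]1\O[C@H](C)[CH-:5][NH2+:7]1` the bond C8-N7 forms and the bond C8-C5 breaks. In `NC(=O)/C=[N:10]\C=[CH2:2]>>[H]/[C-:2]=C/[NH+:10]=C\C(N)=O` the bond N10-H2 forms and the bond C2-H2 breaks. These four changes are all that the two schemes alter in connectivity. The discussion takes the molecules in turn and then sets them side by side. The drawings give connectivity, formal charges and stereo marks. They are silent on distances and shapes, and nothing is said on those here.

The first reaction starts from `[H]/N=[C:8]1\O[C@H](C)[C@@H:5]1[NH2:7]`. The molecule is a heterocycle, a four-membered ring of one oxygen and three carbon atoms, an oxetane. One ring carbon, C8, lies next to the oxygen and carries an exocyclic double bond to a nitrogen that holds one hydrogen, an imine group. The ring carbon on the other side of the oxygen bears a methyl group and one hydrogen and is marked as a stereocentre. The remaining ring carbon, C5, is joined to both of these carbons, holds one hydrogen, and bears the primary amino group whose nitrogen is N7. In the reactant N7 is attached to C5 alone among the heavy atoms, and C5 stands between it and C8. When C8-N7 forms and C8-C5 breaks, C8 exchanges its carbon neighbour for the nitrogen, while N7 remains attached to C5. The nitrogen thereby enters the ring, and the product is `[H]/N=[C:8]1\O[C@H](C)[CH-:5][NH2+:7]1`. The ring at the end is five-membered, with one oxygen, one nitrogen and three carbons. In the product drawing N7 keeps both of its hydrogens, has four bonds and carries a formal positive charge. C5 keeps its hydrogen, has three bonds and carries a formal negative charge. The imine group on C8, the ring oxygen and the methyl-bearing carbon appear unchanged, and the stereo mark on C5 is absent from the product drawing. Every hydrogen is attached to the same atom at the end as at the start.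

The second reaction starts from `NC(=O)/C=[N:10]\C=[CH2:2]`, an open chain. A vinyl group, whose terminal methylene carbon is C2, is attached through its inner carbon to the nitrogen N10. N10 is doubly bonded to a carbon that holds one hydrogen, and this carbon bears a primary amide group. H2 is one of the two hydrogens on C2. When C2-H2 breaks and N10-H2 forms, this hydrogen passes from the chain's terminal carbon to the nitrogen two bonds along the chain. In the product, `[H]/[C-:2]=C/[NH+:10]=C\C(N)=O`, N10 holds a hydrogen, keeps its double bond to the amide-bearing carbon and carries a formal positive charge. C2 keeps one hydrogen and its double bond and carries a formal negative charge. The amide group is untouched, and the chain is open at either end of the scheme.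

Read side by side, the drawings have several things in common. Each starts from a molecule drawn with no formal charge and ends in a single species with a formal negative charge on carbon and a formal positive charge on nitrogen. Each has one bond that forms and one that breaks. In each, the bond that forms ends at a nitrogen and the bond that breaks ends at the carbon that becomes the carbanion centre. Each molecule contains a carbon-nitrogen double bond. The differences are as visible. The first reaction rearranges a ring skeleton and turns a four-membered ring into a five-membered one. The second moves a hydrogen along an open chain and leaves the heavy-atom skeleton as it was. The first molecule has saturated carbons, a methyl group and two stereocentres. The second has none of these and carries an amide group. In the first product the two charged atoms are direct neighbours, and in the second a carbon stands between them. Sorted by the atoms at the ends of the changing bonds, one or more of the bonds that form or break in the second reaction end at a hydrogen atom, in the first reaction none does; both start from one molecule and end as one.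

The level is ωB97M-V/def2-TZVP on geometries from B3LYP-D3(BJ)/def2-SVP in the gas phase throughout; each barrier is counted from the minimum at the reactant end of the path. A frequency calculation at B3LYP-D3(BJ)/def2-SVP gives the zero-point and thermal terms; the temperature is 298.15 K. For the first reaction, in kcal/mol: 67.7 in electronic energy, 65.9 with zero-point energy, 65.4 as an enthalpy, 66.8 as a free energy (harmonic, 1 atm), 66.7 as a free energy (low modes after Grimme, 1 M). From electronic energy to free energy, the second reaction's barrier in kcal/mol reads 68.7 (electronic energy), 65.5 (zero-point energy added), 65.3 (enthalpy), 66.0 (free energy, harmonic, 1 atm), 65.7 (free energy, low modes after Grimme, 1 M). From 1 atm to 1 M neither free-energy barrier moves: in each reaction one species becomes one saddle point. The low modes' treatment after Grimme moves the first reaction's barrier by about -0.2 and the second's by about -0.3 kcal/mol in the last step, apart from the standard state.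

For the ring rearrangement and the hydrogen shift, adding zero-point energy moves the second reaction's barrier by -3.2 and the first reaction's by -1.8 kcal/mol: the second reaction's step is the lower by 1.4 kcal/mol. Counted off the drawings, the oxetane has eight bonds to hydrogen and the open chain six, and above 2,500 cm-1 the first reaction has eight modes in the reactant and eight at the saddle point, the second six and five; in both the first count equals the number of bonds to hydrogen atoms; the second reaction has one such mode fewer at its saddle point and one bond to hydrogen that breaks, C2-H2; the first reaction has none fewer and none that breaks. Where the bonds to hydrogen are set apart from the rest of each molecule, of the two zero-point steps the modes above 2,500 cm-1 give -0.1 in the first reaction and -4.5 kcal/mol in the second, 4.4 kcal/mol apart, the lower in the second reaction; all other modes together give -1.7 in the first and +1.3 kcal/mol in the second. In the present pair of ring rearrangement and hydrogen shift, as in 79 of 100 pairs of this kind, the reaction with a hydrogen among the atoms whose bonds form or break has the lower zero-point step. The modes above 2,500 cm-1 are the stretches of the bonds to hydrogen; in the second reaction the one such bond that breaks has no stretch of that kind at the saddle point: it has become the motion over the barrier, which carries no zero-point energy: so the second reaction's barrier with zero-point energy falls. The oxetane's rearrangement has heavy atoms at the ends of both changing bonds: among the 5,257 reactions from one molecule with no hydrogen among the atoms whose bonds form or break the zero-point step has a median of -1.9 and its first and last tenth at -3.3 and -0.8 kcal/mol: the first reaction's, -1.8 kcal/mol, lies between these two tenths. Hydrogen H2 of the open chain goes from C2 to N10, and -3.2 kcal/mol is the second reaction's zero-point step; the 624 reactions from one molecule, where a hydrogen goes from carbon to nitrogen, have a median of -3.9, with the first tenth at -4.9 and the last at -3.1 kcal/mol: it lies between the two tenths. For ring and chain set side by side, in electronic energy and in free energy (low modes after Grimme, 1 M) alike the two barriers lie within 1.0 kcal/mol of each other.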